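Bonds to make in `CC(=O)O/[CH:6]=[CH:5]/[CH:7]=[CH2:8].C[C:2](c1ccccc1)=[S:1]>>CC(=O)O[C@@H:6]1[CH:5]=[CH:7][CH2:8][S:1][C@:2]1(C)c1ccccc1`: C6-C2 and C8-S1 are new, C2-S1 drops to a single bond, and nothing is cut outright. The step drawn here, read from left to right, is a hetero-Diels-Alder reaction of a diene with a thiocarbonyl compound.

Left side, the diene is `CC(=O)O/[CH:6]=[CH:5]/[CH:7]=[CH2:8]`, a chain of four carbons running C6, C5, C7, C8, with double bonds at C6-C5 and C7-C8 and a single bond at C5-C7 between them. C6 carries one hydrogen and the oxygen of an acetoxy group. C8 is a plain methylene end. C5 and C7 carry one hydrogen each. Its partner is thioacetophenone, `C[C:2](c1ccccc1)=[S:1]`: C2 is double-bonded to S1 and also carries a methyl group and a phenyl ring.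

Right side, there is one molecule, `CC(=O)O[C@@H:6]1[CH:5]=[CH:7][CH2:8][S:1][C@:2]1(C)c1ccccc1`, with a six-membered ring made of S1, C2, C6, C5, C7 and C8, so one sulfur and five carbons. Within that ring, C6-C5 and C7-C8 each drop to a single bond, and C5-C7 rises to a double bond. S1 now has two carbon neighbours, C2 and C8. C2 has no hydrogen: its four neighbours are S1, C6, the methyl carbon and the phenyl ring. C6 is bonded to the acetoxy oxygen, one hydrogen, C2 and C5. C8 is a ring methylene between C7 and S1. The product as drawn has a defined configuration at C2 and at C6.

The geometries come from B3LYP-D3(BJ)/def2-SVP and stay the same at both levels; by reaction energy is meant the difference between the separate, relaxed molecules of the two sides; electronic energies in the gas phase are used throughout. This step's reaction energy reads -33.6 kcal/mol at M06-2X/def2-TZVP and -37.2 kcal/mol at ωB97M-V/def2-TZVP; that is a shift of -3.6 kcal/mol. For this class (160 counted steps), the median shift is -2.8 kcal/mol and eight of ten fall between -4.3 kcal/mol and -1.4 kcal/mol; among those counted, this step lies inside that span. With a further step of this class in hand, the reaction energy at ωB97M-V/def2-TZVP is estimated as the one at M06-2X/def2-TZVP less 2.8 kcal/mol, allowing 1.5 kcal/mol, as far as that span reaches from the median; that margin is on the change of level alone; the margin, 1.5 kcal/mol, is more than half of the median's 2.8 kcal/mol: the rule tells which way the reaction energy shifts rather than by how much. For this step the rule yields -33.6 kcal/mol less 2.8 kcal/mol, that is -36.4 kcal/mol, against -37.2 kcal/mol at ωB97M-V/def2-TZVP; the two values lie 0.8 kcal/mol apart, inside the margin; taken over unchanged, the value at M06-2X/def2-TZVP would lie 3.6 kcal/mol from the one at ωB97M-V/def2-TZVP.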